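The forecaster's first thought on seeing `CCC(=O)/[CH:2]=[CH:6]/[CH2:5][O:9][C:4](OC)=[CH2:7]` was that this should be a sigmatropic shift through a ring. I follow that thought. I can read the frame off the drawing myself. O9 joins C4 to C5. C4 carries a methoxy group and the methylene end C7. C5 leads on to C6, and C6 to C2. C2 carries the propanoyl group. In the product `CCC(=O)[C@@H:2]([CH2:7][C:4](OC)=[O:9])[CH:6]=[CH2:5]` C7 is bonded to C2, and O9 has let go of C5. So C7-C2 forms and O9-C5 breaks. C4-O9 rises to a double bond and C5-C6 rises to a double bond. C7-C4 drops to a single bond and C6-C2 drops to a single bond. The six reacting atoms make a ring of six at the transition state, in the chair shape, with the propanoyl carbonyl group s-cis to the reacting C6-C2 double bond.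

Now the forecaster's reasoning on the barrier. The forecaster reasoned that the methoxy group on C4 would loosen the breaking carbon-oxygen bond and so bring the barrier down. It reasoned that the acyl group on C2 would stabilise the starting material through conjugation, and it thought that this would partly offset the methoxy effect. The forecaster thought that the same acyl group could take up negative charge building at C2 in the transition state, so it expected no great penalty from that group. It expected the cost of organising the chair to be small, since the reaction is intramolecular. The barrier was expected to come out somewhat below that of an unsubstituted shift of this kind.

Then the geometry. The forecaster pictured both changing bonds as long at the transition state. The forming carbon-carbon contact should still be distant, and the breaking carbon-oxygen bond should be clearly stretched. The forecaster argued that bond breaking would be advanced while bond making would be partial. It reasoned as well that the product side would be strongly stabilised by the new ester carbonyl. Weighing the two, the forecaster concluded that the transition state would be central.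

That is the forecast. I move on to the calculation, geometry first. I start with the new bond. The optimised saddle point has a C7-C2 distance of 2.49 Å at the transition state, on its way to a C7-C2 distance of 1.54 Å at the product end of the path. The blind forecast of 2.35 Å for C7-C2 at the transition state was 0.14 Å too short, which counts as a hit.

Next the bond that goes. It starts from an O9-C5 distance of 1.44 Å at the reactant end of the path and stands at an O9-C5 distance of 1.87 Å at the transition state. For this length, the forecast of 2.05 Å for O9-C5 was 0.18 Å too long.

What moves at the saddle point? There is a single imaginary frequency of 440i cm-1. Within that mode, of the stretching of the two forming and breaking bonds in the imaginary mode, O9-C5 makes up 71%.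

I need an energy now, and a convention for it: what follows is free energy (low modes after Grimme, 1 M) at PBE0-D3(BJ)/def2-TZVP on geometries from B3LYP-D3(BJ)/def2-SVP in the gas phase wherever nothing else is named, with each barrier counted from the reactant at its lowest located minimum. The climb comes out as a 21.4 kcal/mol barrier in free energy (low modes after Grimme, 1 M) above the reactant at its lowest located minimum at PBE0-D3(BJ)/def2-TZVP//B3LYP-D3(BJ)/def2-SVP in the gas phase. The blind forecast of 27.0 kcal/mol for the barrier in free energy (low modes after Grimme, 1 M) above the reactant at its lowest located minimum at PBE0-D3(BJ)/def2-TZVP//B3LYP-D3(BJ)/def2-SVP in the gas phase was 5.6 kcal/mol too high.

I also want the other side of the hill. The computed balance is a reaction energy in free energy (low modes after Grimme, 1 M) between the separate, relaxed molecules of the two sides at PBE0-D3(BJ)/def2-TZVP//B3LYP-D3(BJ)/def2-SVP in the gas phase that comes to -34.5 kcal/mol.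

The remaining question is how far the bonds have come. One note on definitions: charges are IAO charges and bond orders are Wiberg bond orders in the IAO basis, at B3LYP-D3(BJ)/def2-SVP. I find C7-C2 with a bond order of 0.23 at the transition state and O9-C5 with a bond order of 0.47. As progress, C7-C2 has covered 23% of the way to its product bond order, and O9-C5 has covered 48% of the way to its product bond order. On average the two forming and breaking bonds stand at 36% of their change in bond order. On where the saddle point lies along the path, the blind forecast that the transition state would be central does not hold: the saddle point is early.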